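In `N#CC/C=[C:8]1/[CH2:1][C:7](=O)[O:6]1>>N#CCC=[C:8]=[CH2:1].O=[C:7]=[O:6]`, a carbonyl group sits at C7 and a ring methylene at C1, while C8 carries an exocyclic double bond to a methine carbon bearing a cyanomethyl group. The step drawn here, read from left to right, is a loss of carbon dioxide from a 4-alkylidene beta-lactone to an allene. The reactant is a four-membered lactone: the methylene C1 joins C8 to the carbonyl carbon C7, and the ring oxygen O6 links C7 back to C8. C8 bears no hydrogen; its three neighbours are O6, C1 and the methine carbon. Two ring bonds break in the step, C1-C7 and O6-C8. C1-C8 rises to a double bond, and C7-O6 rises to a double bond. The products are an allene, in which C8 is doubly bonded to both the methine carbon and C1, now a terminal methylene, and carbon dioxide, in which C7 bears two double bonds to oxygen. The two barriers are taken from the reactant at its lowest located minimum; one level serves throughout, B3LYP-D3(BJ)/def2-SVP, for geometries and harmonic frequencies too; free energies are for an ideal gas at 1 atm, 298.15 K; in this class one molecule passes through the saddle point. A Gibbs free energy of activation adds to the electronic barrier the changes in zero-point energy, thermal enthalpy and, times minus the temperature, entropy. A correction of -4.0 kcal/mol leads from this step's barrier of 47.6 kcal/mol in electronic energy to 43.6 kcal/mol in free energy. Taken alone the entropy term amounts to -1.2 kcal/mol; with one molecule, translation is kept and rotation nearly so, and what changes is vibration. 60 steps counted for the class: a median correction of -3.9 kcal/mol, four in five between -4.5 kcal/mol and -3.1 kcal/mol; this step's correction lies inside that range. Taking 3.9 kcal/mol off the electronic barrier of each of these steps gave the one in free energy to within 0.8 kcal/mol in at least four cases in five: the margin to keep. Here: 43.7 kcal/mol with the median correction, 43.6 kcal/mol by the calculation: 0.1 kcal/mol apart, inside the margin.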